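A: Start with the ethoxycarbonyl member as drawn: `CCOC(=O)/[CH:1]=[CH:6]/[CH2:2][B:3]1OCCO1>>CCOC(=O)[C@@H:1]([CH:6]=[CH2:2])[B:3]1OCCO1`. The ester group sits on C1. The boron atom B3, with its ring, sits on C2, and C6 stands between those two carbons.

B: And the other member?

A: The 4-bromophenyl member, `Brc1ccc(/[CH:1]=[CH:6]/[CH2:2][B:3]2OCCO2)cc1`, is drawn the same way, with the 4-bromophenyl group on C1 in place of the ester group. The one change stands on an atom that gains a bond.

B: What has to happen to the bonds?

A: B3-C1 forms. B3-C2 breaks. C2-C6 rises to a double bond, and C6-C1 drops to a single bond. Boron moves from one end of the three-carbon unit to the other.

B: What would one expect from the structures alone?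

A: The forecaster pictured boron bridging C1 and C2 over a unit with the character of an allyl anion. It reasoned that the group on C1 would be tested for its ability to take up negative charge. The forecaster thought the 4-bromophenyl group would help somewhat, and it expected the ester group to take the charge directly at C1. The forecaster also expected the carbonyl oxygen to lean toward boron on the s-cis path. The lost conjugation was thought to cancel between the two members. The forecaster concluded that the ethoxycarbonyl member would have the lower barrier, and it guessed a size for the gap.

B: And the energies?

A: Unless something else is named, an energy here is an electronic energy at ωB97M-V/def2-TZVP on geometries from B3LYP-D3(BJ)/def2-SVP in the gas phase, and a barrier is counted from the reactant at its lowest located minimum. On the order of the two members, the blind forecast that the ethoxycarbonyl member would have the lower barrier holds: the barrier in electronic energy above the reactant at its lowest located minimum at ωB97M-V/def2-TZVP//B3LYP-D3(BJ)/def2-SVP in the gas phase for the 4-bromophenyl member, 40.5 kcal/mol, is higher than that for the ethoxycarbonyl member, 39.3 kcal/mol. The blind forecast of 3.0 kcal/mol for the gap by which the ethoxycarbonyl member would lie below the other, both barriers taken in electronic energy above the reactant at its lowest located minimum at ωB97M-V/def2-TZVP//B3LYP-D3(BJ)/def2-SVP in the gas phase, came out 1.8 kcal/mol too large, which counts as a hit.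

B: How large is the effect of the change?

A: In the calculation, the barrier in electronic energy above the reactant at its lowest located minimum at ωB97M-V/def2-TZVP//B3LYP-D3(BJ)/def2-SVP in the gas phase of the ethoxycarbonyl member lies 1.2 kcal/mol below that of the 4-bromophenyl member.

B: Now each transition state. Which bond comes up first?

A: B3-C1, at the carbon that carries the changed group. By bond order is meant the Wiberg bond order in the IAO basis, by charge the IAO charge, at B3LYP-D3(BJ)/def2-SVP. B3-C1 at the transition state of the ethoxycarbonyl member, 1.89 Å, is longer than that bond at the transition state of the 4-bromophenyl member, 1.83 Å.

B: And B3-C2 beside B3-C1, within each member?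

A: B3-C1 at the transition state of the ethoxycarbonyl member, 1.89 Å, and B3-C2, 1.89 Å, are about the same, and B3-C2 at the transition state of the 4-bromophenyl member, 1.92 Å, is longer than B3-C1, 1.83 Å. The transition state is central in both members.

B: What charge sits on C1, the atom with the changed group?

A: The charge on C1 at the transition state of the 4-bromophenyl member, -0.22 e, is more positive than that at the transition state of the ethoxycarbonyl member, -0.28 e. For the atoms at the other end, the two members are about the same in the charge on B3 and the charge on C2, all at the transition state.

B: Where does the step end?

A: The reaction energy in electronic energy between the separate, relaxed molecules of the two sides at ωB97M-V/def2-TZVP//B3LYP-D3(BJ)/def2-SVP in the gas phase for the 4-bromophenyl member, 4.5 kcal/mol, is higher than that for the ethoxycarbonyl member, 3.3 kcal/mol.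

B: Does the B3-C1 distance go along with the barrier here?

A: In this pair the lower barrier in electronic energy above the reactant at its lowest located minimum at ωB97M-V/def2-TZVP//B3LYP-D3(BJ)/def2-SVP in the gas phase goes with the longer B3-C1 distance at the transition state.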